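`N#Cc1ccc([C:5](=[O:2])[CH2:1][SiH3:3])cc1`

Notes to self on this silyl move. C1 is a methylene carbon that carries the silyl group, Si3 with its three hydrogens, and it sits next to the carbonyl carbon C5. C5 holds the carbonyl oxygen O2 and an aryl ring with a cyano group para to C5. The step as drawn: `N#Cc1ccc([C:5](=[O:2])[CH2:1][SiH3:3])cc1>>N#Cc1ccc([C:5]([O:2][SiH3:3])=[CH2:1])cc1`. As drawn, from left to right, this step is a 1,3-shift of a silyl group from carbon to oxygen. Si3-O2 forms and Si3-C1 breaks. On the drawing, C5-O2 drops to a single bond and C1-C5 rises to a double bond.

What would one expect from the structures alone? The forecaster pictured Si3 bound to C1 and O2 at once, in a cyclic arrangement with C5. It expected a single transition state with hypervalent silicon and no intermediate, so the path should run in one stage. The forecaster reasoned that silicon would expand its coordination readily, so O2 should begin to bind Si3 while Si3-C1 stayed largely intact. Si3-O2 should therefore change before Si3-C1. The forecaster argued that trading a silicon-carbon bond for a stronger silicon-oxygen bond would make the step exothermic, and that the transition state should sit near the middle of the path. It expected the cyclic arrangement to cost energy at the transition state, whatever the driving force.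

Now the path. Throughout, unless the sentence names something else, read every energy as electronic energy at B3LYP-D3(BJ)/def2-SVP in the gas phase and every barrier as measured from the minimum at the reactant end of the path. Also, bond orders are Wiberg bond orders in the IAO basis.

Start with Si3 and its two partners, O2 and C1. The point at 3% of the stretch of the path in which the bonds change has an electronic energy at B3LYP-D3(BJ)/def2-SVP in the gas phase of 8.0 kcal/mol above the minimum at the reactant end of the path, with 2.51 Å for Si3-O2 (bond order 0.07), 1.93 Å for Si3-C1 (0.86).

Where on the stretch does the transition state lie? The transition state comes at 62% of the stretch of the path in which the bonds change. As for the position of the saddle, the blind forecast that the transition state would be central holds: the two forming and breaking bonds have made 55% of their change in bond order at the transition state, on average: by that measure (under 40% early, over 60% late) it is central; where it lies on the way, in per cent of the stretch, is another measure.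

How high is that saddle? The climb comes out as a 27.0 kcal/mol barrier at ωB97M-V/def2-TZVP//B3LYP-D3(BJ)/def2-SVP in the gas phase, in electronic energy, above the minimum at the reactant end of the path. Beside it stands a 30.8 kcal/mol barrier at B3LYP-D3(BJ)/def2-SVP in the gas phase, in electronic energy, above the minimum at the reactant end of the path. The blind forecast of 29.0 kcal/mol for the barrier in electronic energy above the minimum at the reactant end of the path at B3LYP-D3(BJ)/def2-SVP in the gas phase was 1.8 kcal/mol too low, which counts as a hit.

Do Si3-O2 and Si3-C1 change one after the other? Si3-O2 is half changed at 58% of the stretch of the path in which the bonds change, and Si3-C1 is half changed at 60% of that stretch. The blind forecast that Si3-O2 would change before Si3-C1 along the path stays open: the calculation does not settle it. On the shape of the path, the forecast that the path would run in one stage holds: along the path the bonds change in one stage.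

Back to Si3 and its two partners. The point at 98% of the stretch of the path in which the bonds change has an electronic energy at B3LYP-D3(BJ)/def2-SVP in the gas phase of 10.5 kcal/mol above the minimum at the reactant end of the path, with 1.74 Å for Si3-O2 (bond order 0.73), 2.64 Å for Si3-C1 (0.05). The point at 98% of that stretch is not the path's end: its energy stands 16.3 kcal/mol above the minimum at the product end of the path. The calculation gives a -5.8 kcal/mol reaction energy at B3LYP-D3(BJ)/def2-SVP in the gas phase, in electronic energy, between the minima at the two ends of the path.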